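A: Start with the drawing, `N/[CH:3]=[C:8](/O)C[C:7](O)=[O:2]`. C3 carries the amino group and one hydrogen. C8 carries a hydroxyl group and is linked through a single methylene to C7, the carbon of the carboxylic acid, whose doubly bonded oxygen is O2.

B: And the product?

A: `N[C@@H:3]1[O:2][C@:7]2(O)C[C@@:8]21O`. C7-C8 forms, which makes a three-membered ring out of C7, the methylene carbon and C8. C3-O2 forms, which makes a four-membered ring of C3, O2, C7 and C8. The two rings share one edge. The double bond C8-C3 drops to a single bond, and the carbonyl bond C7-O2 drops to a single bond.

B: So the reacting atoms themselves make up a ring of four. What did the forecaster, who saw only these drawings, make of it?

A: The forecaster reasoned that the amino group would push electron density through the double bond onto C8. It thought that C8 would attack C7 and shift negative charge onto O2, while C3 would become iminium-like. Only then, the forecaster argued, would O2 swing over to C3. It therefore expected one transition state but a path in two recognisable stages.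

B: And where on the path was the transition state expected?

A: The forecaster expected the fused bicycle to lie high above the open chain, so the transition state should look like the product. The forecaster also held that the barrier should be very large, since a conjugated system and a carbonyl would be destroyed and the gas phase would give no help to separated charge.

B: Then let us walk the path. Two conventions, please.

A: For the energies, energies are given in electronic energy at B3LYP-D3(BJ)/def2-SVP in the gas phase, unless something else is named, and a barrier is counted from the minimum at the reactant end of the path. For the bonds, the bond orders are of Wiberg's kind, in the IAO basis.

B: Where do the two pairs of atoms stand at the start of the stretch?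

A: The calculation gives a point there: at 5% of the stretch of the path in which the bonds change the electronic energy at B3LYP-D3(BJ)/def2-SVP in the gas phase is 40.3 kcal/mol above the minimum at the reactant end of the path, with C7-C8 at 2.01 Å (bond order 0.12), C3-O2 at 2.46 Å (0.02).

B: Where does the top come?

A: According to the calculation, the transition state comes at 47% of the stretch of the path in which the bonds change. On its position: the blind forecast that the transition state would be late does not hold: judged by how far the bond changes have come, the transition state is central.

B: How high is it?

A: The calculation gives a barrier of 74.7 kcal/mol in electronic energy above the minimum at the reactant end of the path at B3LYP-D3(BJ)/def2-SVP in the gas phase. A second treatment on the same geometry gives a barrier of 73.5 kcal/mol in electronic energy above the minimum at the reactant end of the path at ωB97M-V/def2-TZVP//B3LYP-D3(BJ)/def2-SVP in the gas phase.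

B: Against the estimate?

A: On the height: the blind forecast of 58.0 kcal/mol for the barrier in electronic energy above the minimum at the reactant end of the path at B3LYP-D3(BJ)/def2-SVP in the gas phase came out 16.7 kcal/mol too low.

B: Now the two new bonds at the top.

A: There C7-C8 is further along than C3-O2 at the transition state. On the sequence along the whole path: the blind forecast that C7-C8 would change before C3-O2 along the path has the numbers leaning in its favour: they put C7-C8 ahead, though not by enough on every measure for a firm call.

B: And the shape of the path?

A: On that: the forecast that the path would run in two stages does not hold: the path has a single stage.

B: Finish at the product end. What do the two ring closures look like there?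

A: The calculation gives this final point: at 96% of the stretch of the path in which the bonds change the electronic energy at B3LYP-D3(BJ)/def2-SVP in the gas phase is 56.5 kcal/mol above the minimum at the reactant end of the path, with C7-C8 at 1.49 Å (bond order 0.87), C3-O2 at 1.66 Å (0.73).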